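The groups on and next to the reacting atoms can be read from the reaction as drawn: `C[N-:3][N+:2]#[C:7]C(F)(F)F.CN(C)C(=O)[C:4]#[CH:6]>>CN(C)C(=O)[c:4]1[n:3](C)[n:2][c:7](C(F)(F)F)[cH:6]1`. The step drawn here, read from left to right, is a 1,3-dipolar cycloaddition of a nitrile imine to an alkyne. The nitrile imine `C[N-:3][N+:2]#[C:7]C(F)(F)F` offers a chain of three reacting atoms: N3, N2 and C7. N3 carries a methyl group and the formal negative charge. N2, the middle atom of the chain, carries the formal positive charge and no substituent. C7 is joined to N2 by a triple bond and carries a trifluoromethyl group, whose carbon bears three fluorines and no hydrogen. The alkyne `CN(C)C(=O)[C:4]#[CH:6]` offers two reacting atoms, C4 and C6, joined by a triple bond. C4 carries the carbonyl carbon of a dimethylamide group, which places the oxygen and the amide nitrogen with its two methyl groups one atom away from C4. C6 carries a hydrogen. Each molecule has two different ends, and the reaction as drawn pairs them in one way: N3 with C4, and C7 with C6. Two bonds form, N3-C4 and C7-C6. C7-N2 and C6-C4, each triple as drawn in the reactants, become ring bonds of the product, and N2 and N3 remain joined. The product `CN(C)C(=O)[c:4]1[cH:6][c:7](C(F)(F)F)[n:2][n:3]1C` is neutral as drawn and holds a new five-membered ring of C4, N3, N2, C7 and C6, in which N3 bears its methyl group, C7 its trifluoromethyl group, C4 its dimethylamide group and C6 its hydrogen. On geometries from B3LYP-D3(BJ)/def2-SVP throughout: electronic energies in the gas phase, with barriers from the complex of the two partners. The barriers here count from the complex to which the two molecules first bind: at B3LYP-D3(BJ)/def2-SVP it lies 8.9 kcal/mol below them, and from them the barrier would read -2.6 kcal/mol, a negative number. The depth of the complex is no sharp number here: in a double-zeta basis close partners borrow each other's basis functions, and that lowers both the complex and the transition state by a few kcal/mol against the separated molecules. At B3LYP-D3(BJ)/def2-SVP this step's barrier is 6.3 kcal/mol, at B3LYP-D3(BJ)/def2-TZVP 8.0 kcal/mol: a move by +1.7 kcal/mol. In its class, 153 steps computed alike, the same change comes to +0.8 kcal/mol in the median and to between 0.0 kcal/mol and +1.3 kcal/mol in eight of ten: this step lies over the upper end of that span. What to allow for on a next step of this class computed alike: 0.8 kcal/mol around the barrier at B3LYP-D3(BJ)/def2-SVP with the class's median added, as in eight of ten or more of these steps. For this step the sum is 7.1 kcal/mol and the barrier at B3LYP-D3(BJ)/def2-TZVP 8.0 kcal/mol: 0.9 kcal/mol apart, outside the allowance; with nothing added the two barriers lie 1.7 kcal/mol apart; this step is itself among the 153 steps counted.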